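Read the bonds to be made and broken off the atom labels of this reaction: `O[CH2:5][OH:9].C[C:4](O)=[O:2]>>O[CH:5]=[O:9].C[CH:4](O)[OH:2]`. Sorted by what happens to the bonds, this step stands with steps that start from two molecules, from a public data set, recomputed alike, in which likewise a carbon-hydrogen bond forms, a hydrogen-oxygen bond forms, a carbon-hydrogen bond breaks, a hydrogen-oxygen bond breaks, a carbon-oxygen single bond becomes a double bond and a carbon-oxygen double bond becomes a single bond. Of a structure only the changing bonds, and which of them have an atom in common, decide on membership; 9 non-hydrogen atoms is the largest member's size.

What has to be made here? Two bonds: H5-C4 forms and H9-O2 forms. What has to be broken? Two bonds again: C5-H5 breaks and O9-H9 breaks. Now look at the molecules that carry them. One partner is methanediol, where C5 bears two hydroxyl groups and two hydrogens, and you can take H5 as one of those hydrogens. O9 is the oxygen of one hydroxyl group, and H9 is the hydrogen on it. The other partner is acetic acid, where C4 bears a methyl group, a hydroxyl group and the doubly bonded O2. Where do the two hydrogens go? Methanediol gives up H5 and H9, and acetic acid takes up both: H5 lands on C4 and the former H9 on O2. C5-O9 rises to a double bond, and C4-O2 drops to a single bond. What do the reacting atoms make at the saddle point? A ring of six atoms: C5, H5, C4, O2, H9 and O9 in turn. You end with two new molecules, formic acid, with one hydrogen left on C5, and ethane-1,1-diol, with the former H5 on C4 and a new hydroxyl group made of O2 and the former H9.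

The geometries come from B3LYP-D3(BJ)/def2-SVP; the barriers, electronic energies in the gas phase, count from the separated molecules. The barrier of this step: 32.4 kcal/mol at B3LYP/def2-SVP; 28.2 kcal/mol at B3LYP-D3(BJ)/def2-SVP; the move, -4.2 kcal/mol. Among the 30 steps of its class computed alike the median move is -4.2 kcal/mol; between -5.1 kcal/mol and -3.3 kcal/mol lie eight of ten: this step lies inside that span. With the median of the class added, the barrier at B3LYP/def2-SVP met the one at B3LYP-D3(BJ)/def2-SVP within 0.9 kcal/mol in eight of ten or more of the counted steps; the same sum and allowance serve for a next step computed alike. This step itself: 32.4 kcal/mol at B3LYP/def2-SVP against 28.2 kcal/mol at B3LYP-D3(BJ)/def2-SVP, 4.2 kcal/mol apart; with the median added 28.2 kcal/mol, 0.0 kcal/mol apart: within the allowance. The 30 steps counted include this step.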